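`CC[C:4](=[O:9])/[CH:8]=[C:7](/C)[O:1][C:5](=O)c1ccccn1>>CC/[C:4]([O:9][C:5](=O)c1ccccn1)=[CH:8]/[C:7](C)=[O:1]`

`CC[C:4](=[O:9])/[CH:8]=[C:7](/C)[O:1][C:5](=O)C1CC1>>CC/[C:4]([O:9][C:5](=O)C1CC1)=[CH:8]/[C:7](C)=[O:1]`

Read from left to right, both reactions drawn here are of one class: each is a 1,5-shift of an acyl group between the two oxygens of an enol ester of a 1,3-dicarbonyl compound.

Both reactants share one chain: an ethyl group stands on the ketone carbon C4, which is double-bonded to O9 and single-bonded to C8. C8 carries one hydrogen and is double-bonded to C7, and C7 bears a methyl group and the oxygen O1. O1 links this chain to the acyl carbon C5, which has a carbonyl oxygen of its own. Each reactant is therefore an enol ester with a free ketone at the ethyl end of the chain.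

In the 2-pyridyl member and the cyclopropyl member alike, O9-C5 forms and O1-C5 breaks. Along the chain, C4-C8 rises to a double bond, C8-C7 drops to a single bond, C7-O1 rises to a double bond and O9-C4 drops to a single bond.

One group is changed. In the 2-pyridyl member it is a pyridine ring attached through the carbon next to its nitrogen; in the cyclopropyl member it is a three-membered carbon ring. This group is bonded directly to C5, an atom that gains one bond and loses another.

Each product is again an enol ester: C4 now bears the ethyl group and the ester oxygen O9, and C7 is a ketone carbon bearing the methyl group and O1.

Gaps of 1.0 kcal/mol or less are left uncalled; no structure is optimised anew in the solvent model: the geometries are the gas-phase ones; all barriers here are electronic energies from one level, B3LYP-D3(BJ)/def2-SVP; both members' barriers are counted from the reactant at its lowest located minimum.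

The 2-pyridyl member's barrier stands at 13.9 kcal/mol and the cyclopropyl member's at 14.3 kcal/mol in the gas phase: 0.4 kcal/mol apart, and so too close to call.

In a conductor-like polarizable continuum model of acetonitrile, the 2-pyridyl member has a barrier of 13.1 kcal/mol and the cyclopropyl member one of 14.5 kcal/mol: the 2-pyridyl member has the lower one, by 1.4 kcal/mol.

Between the gas phase and the conductor-like model of acetonitrile the two barriers move by -0.8 kcal/mol (the 2-pyridyl member) and +0.2 kcal/mol (the cyclopropyl member); taken as the cyclopropyl member's barrier less the 2-pyridyl member's, the gap is +0.4 kcal/mol in the gas phase and +1.4 kcal/mol in the conductor-like model of acetonitrile, a move of 1.0 kcal/mol.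

Taking the counted pairs of the class together, 311 pairs of 235 reactions, 0.5 kcal/mol is the median size of a barrier's move and 0.3 kcal/mol that of a gap's; eight of ten gaps move by 0.8 kcal/mol or less; the order that is called in the gas phase, in 175 pairs, stands in the conductor-like model of acetonitrile in 149, is turned round in none and is too close to call in 26; the count holds this pair too.

Should a further pair of this class come up, take the gap in the gas phase as the estimate of the gap in the conductor-like model of acetonitrile, usually to within 0.8 kcal/mol; the barriers themselves move somewhat further: 0.5 kcal/mol in the median against 0.3 kcal/mol, less than twice as far; the 0.8 kcal/mol comes from the spread of the gaps' moves and holds nothing of the error of the continuum model.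

The gap of this pair moves by 1.0 kcal/mol, which lies beyond the 0.8 kcal/mol of eight in ten; and an order that cannot be called in the gas phase is called in the conductor-like model of acetonitrile: the lower barrier is the 2-pyridyl member's.

How often such an estimate holds was counted on some computed cases of the class; for further cases it may hold less often.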